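Stand with me at the reactant end of the path, with every bond still as drawn. You have the ylide `[CH2-]/[N+](C)=C\C(C)=O` and the alkene `C=CCC=C`, and with labels on the reacting atoms the step reads `C/[N+:5]([CH2-:1])=[CH:6]/[C:7](C)=O.C=CC[CH:2]=[CH2:3]>>C=CC[C@H:2]1[C@@H:6]([C:7](C)=O)[N:5](C)[CH2:1][CH2:3]1`. As drawn, from left to right, this step is a 1,3-dipolar cycloaddition of an azomethine ylide to an alkene.

Read the ylide atom by atom. N5 carries the positive charge and a methyl group. It is bonded to C1, the carbon with the negative charge, and doubly bonded to C6. C6 holds one hydrogen and the acetyl group, attached through its carbonyl carbon C7. Now the alkene. It has two double bonds, separated by one methylene group, and you need only the one between C2 and C3. C3 is a methylene end, and C2 bears the allyl group. The other double bond stays as drawn.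

Now compare the two sides of the arrow. C6-C2 forms, and C1-C3 forms. C2-C3 drops to a single bond, and so does N5-C6. The product `C=CC[C@@H:2]1[CH2:3][CH2:1][N:5](C)[C@@H:6]1[C:7](C)=O` holds a five-membered ring. N5, C1, C3, C2 and C6 are its members; the methyl group stays on N5, the acetyl group on C6 and the allyl group on C2. The transition state on this path is exo, with the acetyl carbonyl group s-cis to the reacting N5-C6 double bond.

You want to know where the top of the climb lies, and how the two new bonds share out the change. Two conventions come in here. Unless something else is named, an energy here is an electronic energy at B3LYP-D3(BJ)/def2-SVP in the gas phase and a barrier is counted from the complex of the two partners. And by bond order is meant the Wiberg bond order in the IAO basis.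

Keep your eye on C6-C2 and C1-C3: 25% into the stretch of the path in which the bonds change, the electronic energy at B3LYP-D3(BJ)/def2-SVP in the gas phase stands at 5.8 kcal/mol above the complex of the two partners; C6-C2 is 2.74 Å long (bond order 0.13), C1-C3 is 2.33 Å long (0.23).

Where does the transition state lie? 35% of the stretch of the path in which the bonds change lies before the transition state. The calculation finds a 6.8 kcal/mol barrier at B3LYP-D3(BJ)/def2-SVP in the gas phase, in electronic energy, above the complex of the two partners. The same saddle point carries a 10.1 kcal/mol barrier at ωB97M-V/def2-TZVP//B3LYP-D3(BJ)/def2-SVP in the gas phase, in electronic energy, above the complex of the two partners. Is that position early or late? Early or late is judged here by the bond orders: on average the two forming bonds have come 30% of their way at the transition state (early under 40%, late over 60%), which makes it early; the place on the way, in per cent of the stretch, is a second measure.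

Now set the two bonds against each other. Do they change together or one after the other? Along the path C6-C2 lags behind C1-C3. At the saddle point itself, which of the two has come further? C1-C3 is further along than C6-C2 at the transition state. And where does each reach the middle of its change? C1-C3 reaches half of its change at 41% of the stretch of the path in which the bonds change, and C6-C2 reaches half of its change at 62% of that stretch. Along the path the bonds change in one stage.

Now read C6-C2 and C1-C3 once again: 76% into the stretch of the path in which the bonds change, the electronic energy at B3LYP-D3(BJ)/def2-SVP in the gas phase stands at 13.9 kcal/mol below the complex of the two partners; C6-C2 is 2.14 Å long (bond order 0.64), C1-C3 is 1.58 Å long (0.94).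

From the point at 76% of that stretch the energy has 26.6 kcal/mol yet to fall to the minimum at the product end of the path. For the step, the calculation gives a reaction energy of -40.5 kcal/mol at B3LYP-D3(BJ)/def2-SVP in the gas phase, in electronic energy, between the minima at the two ends of the path.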